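The forecaster thought first of a carbon group shifting from one carbon to its neighbour beside the triple bond. What has to be known before that thought can be weighed? The drawn structures come first. The reactant is `N[CH2:9][CH2:8][C:4]#[C:1][NH2:3]` and the product is `N[CH2:9][C:4]([C-:1]=[NH2+:3])=[CH2:8]`. C9-C4 forms and C9-C8 breaks. C9, C8 and C4 are the three reacting atoms, and they make a three-membered ring at the saddle point. In the product C1 has two neighbours, C4 and N3, and is drawn with a negative formal charge beside a positive one on N3.

The forecaster reasoned that the product would be a carbene held up by its amino nitrogen. It reasoned that this help should pull the product down, and that the barrier would come down with it. It thought that an alkyl carbon would bridge poorly compared with hydrogen, so that the barrier should stay large. The forecaster judged that the step would cost much energy, so that the transition state should be late. The forming bond was expected to be already fairly short. The breaking bond was expected to be stretched beyond a normal single bond, yet it should still hold somewhat.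

What do the two distances look like at the saddle point? The calculation gives 2.14 Å for C9-C4 and 2.31 Å for C9-C8 at the transition state. Distances say nothing on their own about how far a bond has changed, and for that a definition is needed: by bond order is meant the Wiberg bond order in the IAO basis, by charge the IAO charge, at B3LYP-D3(BJ)/def2-SVP on the data set's geometries. The calculation then gives a bond order of 0.32 for C9-C4 at the transition state and a bond order of 0.35 for C9-C8. On how far each has come: C9-C4 stands at 33% of its change in bond order, and C9-C8 stands at 65% of its change in bond order. On the two compared: C9-C8 is further along than C9-C4 at the transition state. For the pair as a whole, the two forming and breaking bonds have made 49% of their change in bond order on average at the transition state.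

How high is the climb, and in what terms is it counted? The convention is this: what follows is electronic energy at B3LYP-D3/TZVP in the gas phase wherever nothing else is named, with each barrier counted from the reactant as the data set optimised it on its own. The energies are the RGD1 data set's own, at B3LYP-D3/TZVP; the set assigned the saddle point to this reaction with a trained classifier and reports no path followed from it at a DFT level; bond orders and charges are ours, at B3LYP-D3(BJ)/def2-SVP on the data set's geometries. For the forward direction the calculation gives a barrier of 68.9 kcal/mol in electronic energy at B3LYP-D3/TZVP in the gas phase (above the reactant as the data set optimised it on its own). What separates the two sides? The calculation gives a reaction energy of 11.2 kcal/mol in electronic energy at B3LYP-D3/TZVP in the gas phase (between the molecules of the two sides, each as the data set optimised it on its own). For the way back it gives a reverse barrier of 57.7 kcal/mol in electronic energy at B3LYP-D3/TZVP in the gas phase (above the product as the data set optimised it on its own).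

Now the guesses, one at a time. On the height: the blind forecast of 55.0 kcal/mol for the barrier in electronic energy at B3LYP-D3/TZVP in the gas phase (above the reactant as the data set optimised it on its own) came out 13.9 kcal/mol too low. On where the saddle point stands between the two sides: the blind forecast that the transition state would be late does not hold: this is a central transition state. On the forming bond: the blind forecast of 1.95 Å for C9-C4 at the transition state came out 0.19 Å too short. On the breaking bond: the forecast of 2.05 Å for C9-C8 came out 0.26 Å too short.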